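Student: How far does the barrier of this fragmentation depend on the level of theory that one reads it at?

Tutor: Begin with the bonds, and the energies will come in their turn. The reactant is `C=[C:1]([CH:4]=O)[C@H:5](N)[OH:2]`. C1 carries the formyl carbon C4, and it also carries C5, the carbon that holds the amino group and the hydroxyl oxygen O2. The products are `C=[C:1]=[CH:5]N` and `O=[CH:4][OH:2]`. Read one side against the other. C4-O2 forms, and this puts the hydroxyl oxygen on the formyl carbon. C1-C4 breaks, and this frees the formyl carbon from the chain. C5-O2 breaks, and the oxygen leaves the carbon that bore it. C5-C1 rises to a double bond, and the chain that remains is an allene with the amino group at its end. One bond forms and two break in the same step. At the saddle point the reacting atoms C1, C4, O2 and C5 form a ring of four atoms.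

The saddle point and the minima on both sides of it were optimised at B3LYP-D3(BJ)/def2-SVP. Each of the other levels is a single point on those geometries. Before any energy, the convention: barriers are counted from the minimum at the reactant end of the path; unless something else is named they are given in electronic energy, in the gas phase, at B3LYP-D3(BJ)/def2-SVP.

What is open, then? What does leaving out the dispersion term do to the barrier? What does each of the two levels with the other basis set do to it? And how high is the barrier itself in each case?

Take the shifts in that order. With the dispersion term left out, going from B3LYP-D3(BJ)/def2-SVP to B3LYP/def2-SVP//B3LYP-D3(BJ)/def2-SVP, in electronic energy in the gas phase, moves the barrier, counted from the minimum at the reactant end of the path, by 0.1 kcal/mol, which counts as about the same. For the next level, going from B3LYP-D3(BJ)/def2-SVP to M06-2X/def2-TZVP//B3LYP-D3(BJ)/def2-SVP, in electronic energy in the gas phase, raises the barrier, counted from the minimum at the reactant end of the path, by 4.0 kcal/mol. For the remaining one, going from B3LYP-D3(BJ)/def2-SVP to ωB97M-V/def2-TZVP//B3LYP-D3(BJ)/def2-SVP, in electronic energy in the gas phase, raises the barrier, counted from the minimum at the reactant end of the path, by 1.7 kcal/mol.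

Now the barriers themselves, in the same order of levels: on the geometries optimised at B3LYP-D3(BJ)/def2-SVP, the saddle point's and those of the minima on both sides, the barrier in electronic energy above the minimum at the reactant end of the path in the gas phase comes to 48.7 kcal/mol at B3LYP-D3(BJ)/def2-SVP, 48.8 kcal/mol at B3LYP/def2-SVP, 52.8 kcal/mol at M06-2X/def2-TZVP and 50.4 kcal/mol at ωB97M-V/def2-TZVP.

The reaction energies are a matter of their own, counted between the two ends of the path. At the geometry's own level the step has a reaction energy of 10.7 kcal/mol in electronic energy between the minima at the two ends of the path at B3LYP-D3(BJ)/def2-SVP in the gas phase. The same level stripped of its dispersion term yields a reaction energy of 9.1 kcal/mol in electronic energy between the minima at the two ends of the path at B3LYP/def2-SVP//B3LYP-D3(BJ)/def2-SVP in the gas phase. Next comes a reaction energy of 12.7 kcal/mol in electronic energy between the minima at the two ends of the path at M06-2X/def2-TZVP//B3LYP-D3(BJ)/def2-SVP in the gas phase. The series closes with a reaction energy of 13.6 kcal/mol in electronic energy between the minima at the two ends of the path at ωB97M-V/def2-TZVP//B3LYP-D3(BJ)/def2-SVP in the gas phase.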